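Before any number is trusted, what do the drawn structures say? The reactant `CO[C:6]1=[CH:8][CH2:1][O:5][C:4](=O)[CH2:7]1` is a six-membered ring. C6 bears a methoxy group and is joined by a double bond to C8. C8 is joined to the methylene C1, and C1 to the ring oxygen O5. O5 sits on the carbonyl carbon C4, and the methylene C7 links C4 back to C6. The products are `CO[C:6]([CH:8]=[CH2:1])=[CH2:7]` and `O=[C:4]=[O:5]`.

Which bonds have to change for that? C7-C4 breaks and C1-O5 breaks, so the ring opens at two places and the atoms C4 and O5 leave with the carbonyl oxygen as a separate molecule. In the fragment that stays, C7-C6 rises to a double bond, C8-C1 rises to a double bond, and C6-C8 drops to a single bond. In the fragment that leaves, O5-C4 rises to a double bond.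

How high is the saddle point of this step, and counted from where? A convention has to be fixed at this point: barriers are counted from the reactant at its lowest located minimum; unless something else is named they are given in electronic energy, in the gas phase, at B3LYP-D3(BJ)/def2-SVP. For the climb out of the ring the optimised structures yield a barrier of 33.4 kcal/mol in electronic energy above the reactant at its lowest located minimum at B3LYP-D3(BJ)/def2-SVP in the gas phase. Where do the two separated products stand against the ring? The answer here is a reaction energy of 2.4 kcal/mol in electronic energy between the separate, relaxed molecules of the two sides at B3LYP-D3(BJ)/def2-SVP in the gas phase.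

What part of that barrier belongs to the dispersion term? As computed, at B3LYP-D3(BJ)/def2-SVP, in electronic energy, the D3(BJ) dispersion term lowers the barrier, counted from the reactant at its lowest located minimum, by 1.2 kcal/mol. What does the same functional say in another basis set? There, in electronic energy in the gas phase, the change from B3LYP-D3(BJ)/def2-SVP to B3LYP-D3(BJ)/def2-TZVP//B3LYP-D3(BJ)/def2-SVP lowers the barrier, counted from the reactant at its lowest located minimum, by 3.1 kcal/mol. The products then come out with a reaction energy of -3.8 kcal/mol in electronic energy between the separate, relaxed molecules of the two sides at B3LYP-D3(BJ)/def2-TZVP//B3LYP-D3(BJ)/def2-SVP in the gas phase.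

What of the remaining levels? Taking the next by name, in electronic energy in the gas phase, the change from B3LYP-D3(BJ)/def2-SVP to M06-2X/def2-TZVP//B3LYP-D3(BJ)/def2-SVP raises the barrier, counted from the reactant at its lowest located minimum, by 6.3 kcal/mol. For the last family, in electronic energy in the gas phase, the change from B3LYP-D3(BJ)/def2-SVP to ωB97X-D/def2-SVP//B3LYP-D3(BJ)/def2-SVP raises the barrier, counted from the reactant at its lowest located minimum, by 6.6 kcal/mol, and in electronic energy in the gas phase, the change from B3LYP-D3(BJ)/def2-SVP to ωB97X-D/6-311+G(d,p)//B3LYP-D3(BJ)/def2-SVP raises the barrier, counted from the reactant at its lowest located minimum, by 2.3 kcal/mol.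

Which values does a reader then have to set side by side for this one saddle point? In full, on the geometries optimised at B3LYP-D3(BJ)/def2-SVP, the saddle point's and those of the minima on both sides, the barrier in electronic energy above the reactant at its lowest located minimum in the gas phase comes to 33.4 kcal/mol at B3LYP-D3(BJ)/def2-SVP, 34.6 kcal/mol at B3LYP/def2-SVP, 30.3 kcal/mol at B3LYP-D3(BJ)/def2-TZVP, 39.7 kcal/mol at M06-2X/def2-TZVP, 35.7 kcal/mol at ωB97X-D/6-311+G(d,p) and 40.0 kcal/mol at ωB97X-D/def2-SVP.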